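`CC(=O)c1ccc([C@@H:2]([CH:3]=[CH2:8])[S:9][C:6]#[N:1])cc1>>CC(=O)c1ccc(/[CH:2]=[CH:3]/[CH2:8][N:1]=[C:6]=[S:9])cc1`

`C1CCC([C@@H:2]([CH:3]=[CH2:8])[S:9][C:6]#[N:1])C1>>C1CCC(/[CH:2]=[CH:3]/[CH2:8][N:1]=[C:6]=[S:9])C1`

The pair shown is made of two reactions of a single class: from left to right as drawn, a [3,3]-sigmatropic rearrangement of an allylic cyanate or thiocyanate to an isocyanate or isothiocyanate each time.

The single change between the two structures is the group on C2: the 4-acetylphenyl member has a 4-acetylphenyl group there, the cyclopentyl member a cyclopentyl group. On the left-hand side of each reaction stands an allylic thiocyanate. C2 carries the group, one hydrogen, S9 and the vinyl unit C3 and C8, while S9 is joined to C6 and C6 is triple-bonded to N1. On the right-hand side stands an allylic isothiocyanate: the chain runs from C2 through C3 to C8, C8 is joined to N1, and N1, C6 and S9 are linked by two double bonds. For both reactions alike, the right-hand side has a new bond N1-C8, and S9-C2 is lost. C3-C8 drops to a single bond, C2-C3 rises to a double bond, drawn trans, and C6-S9 rises to a double bond. N1-C6 is drawn triple on the left-hand side and double on the right-hand side. On both sides the group stands directly on C2, an atom whose bonds change. C8, the carbon that gains N1, lies two bonds along from C2. The cyclopentyl ring is joined to C2 through one ring carbon. In the 4-acetylphenyl group, the acetyl unit sits on the ring position opposite the one joined to C2, which puts the ring between it and C2.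

Neither kind of energy has structures of its own: structures and harmonic frequencies are those of B3LYP-D3(BJ)/def2-SVP; both reaction energies are defined alike: the difference between the reactant and the product, each at its lowest located minimum, with the left-hand side subtracted; only the kind of energy changes; level and medium stay B3LYP-D3(BJ)/def2-SVP and the gas phase; reaction energies are ranked with their signs, the more negative being the lower, and not ranked at 1.0 kcal/mol or less apart; free energy is meant at 298.15 K, with each molecule as an ideal gas at 1 atm.

The 4-acetylphenyl member has a reaction energy of -17.6 kcal/mol in electronic energy, the cyclopentyl member one of -12.3 kcal/mol, so that the 4-acetylphenyl member lies 5.3 kcal/mol lower.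

In free energy the 4-acetylphenyl member shows a reaction energy of -16.9 kcal/mol, the cyclopentyl member one of -12.8 kcal/mol: the 4-acetylphenyl member is lower in reaction energy by 4.1 kcal/mol.

Subtracting the 4-acetylphenyl member's reaction energy from the cyclopentyl member's gives the energy of a formal exchange: the cyclopentyl member's reaction forwards, the 4-acetylphenyl member's backwards.

Between electronic energy and free energy the shifts in reaction energy are +0.7 kcal/mol for the 4-acetylphenyl member, -0.5 kcal/mol for the cyclopentyl member; with its sign, the difference is +5.3 kcal/mol before and +4.1 kcal/mol after the change, 1.2 kcal/mol apart.

For 205 pairs from 147 reactions of the class, 0.7 kcal/mol is the median size of a difference's change, 0.6 kcal/mol that of a reaction energy's shift; in eight pairs out of ten the change is 1.3 kcal/mol or less; for the 151 pairs that can be ranked in electronic energy, the ranking in free energy is the same in 121, reversed in none and too close to call in 30; this pair is part of that count.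

On a further pair from this class, the difference in electronic energy is kept as the estimate in free energy, with 1.3 kcal/mol either way covering eight cases out of ten; the ranking is kept in 121 of 151 ranked pairs; here the difference is no steadier than a single reaction energy, whose median shift is 0.6 kcal/mol against 0.7 kcal/mol; the 1.3 kcal/mol reflects how the differences scatter, not how accurate the harmonic treatment is.

For this pair the rule is off by 1.2 kcal/mol, a miss within the 1.3 kcal/mol that covers eight pairs in ten; and the 4-acetylphenyl member keeps the lower reaction energy from electronic energy to free energy.

How often such an estimate holds was counted on some computed cases of the class; for further cases it may hold less often.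

The electronic reaction energies are better taken from ωB97M-V/def2-TZVP, which on the same geometries gives -8.0 kcal/mol for the 4-acetylphenyl member and -4.4 kcal/mol for the cyclopentyl member.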